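`C[Se@@:8](=[O:7])[CH2:6][CH2:5]C(F)(F)F`

Notes to self on this one. Start at the reactant end of the path, before any bond has started to change: a single neutral molecule, with a selenium atom, Se8, that has three bonded neighbours. The whole change as drawn is `C[Se@@:8](=[O:7])[CH2:6][CH2:5]C(F)(F)F>>C[Se:8][OH:7].FC(F)(F)[CH:5]=[CH2:6]`.

The step drawn here, read from left to right, is a selenoxide syn elimination.

Take the reactant atom by atom. Se8 bears a methyl group, the oxygen O7 on a drawn double bond, and the methylene carbon C6. The drawing specifies the configuration at Se8. C6 carries two hydrogens and is joined to C5. C5 is the next carbon along the chain, and it carries H5, a second hydrogen and the trifluoromethyl group. The chain therefore runs from selenium through C6 and C5 to the carbon of the trifluoromethyl group, and all three fluorines are bonded to that end carbon. H5 is the hydrogen that travels.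

Now the bonds, reading across the arrow. H5-C5 breaks and H5-O7 forms: the hydrogen goes from carbon to the oxygen on selenium. C6-Se8 breaks, and this is the bond that parts the molecule in two. C5-C6 rises to a double bond. Se8-O7 drops to a single bond. That makes one bond formed, two broken and two that change order, spread over five atoms: H5, O7, Se8, C6 and C5. At the saddle point these reacting atoms form a ring of five atoms, running H5, O7, Se8, C6, C5 and back to H5.

Two molecules come out. `C[Se:8][OH:7]` has selenium with the methyl group still on it, and O7 now bears the former H5, which leaves selenium with two bonded neighbours. `[CH2:6]=[CH:5]C(F)(F)F` is the alkene: C6 is its methylene end, with both of its hydrogens, and C5 keeps one hydrogen and the trifluoromethyl group. None of the bonds inside the methyl group or the trifluoromethyl group changes. Apart from hydrogens, these two are the only groups at the reacting atoms: the methyl group on selenium, and the trifluoromethyl group on the carbon that gives up H5.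

Counted from the minimum at the reactant end of the path, the energies are electronic, at B3LYP-D3(BJ)/def2-SVP in the gas phase; how far a bond has come is measured by the share made of its change in Wiberg bond order from end to end of the path. This step's barrier is 15.7 kcal/mol and its reaction energy -1.2 kcal/mol. At the saddle point H5-O7 measures 1.23 Å (bond order 0.46), H5-C5 measures 1.39 Å (bond order 0.43) and C6-Se8 measures 2.38 Å (bond order 0.54). There the three forming and breaking bonds have come 46% of their way on the mean; in its class, 35 steps computed alike, the median is 46% and eight of ten lie between 44% and 48%: this step lies inside that span. Halved at the median of their reaction energies, -6.7 kcal/mol, these steps show a median of 46% at the saddle points of the more downhill half and of 47% in the other half: within a point of each other: in this class the two halves do not part; this step is of the less downhill half. Beside two other classes computed alike, from the most downhill on, each with its median reaction energy and the median of how far the bonds have come at its saddle points: a retro-Diels-Alder loss of dinitrogen from the bicyclic adduct of an azine and an alkene, 208 steps: -35.3 kcal/mol, 39%; this step's class, 35 steps: -6.7 kcal/mol, 46%; an uncatalysed transfer of two hydrogens from an alcohol to a carbonyl group, 40 steps: +5.8 kcal/mol, 51%. In this step's class the bonds have come within 2 points of the class's median in eight of ten or more of the steps: so much to allow for on a next step of the class.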